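The forecaster thought first of the two charges on the substrate. The step as drawn is `C[C@@H](CNCc1ccccc1)[N@@H+:5](Cc1ccccc1)[C@:9](Oc1ccccc1)(OC(C)(C)C)[O-:6].c1ccc[nH:11][c:10]1=[O:8]>>c1(ccccc1)O[C@:9]([N:5](Cc1ccccc1)[C@H](CNCc1ccccc1)C)([OH:6])OC(C)(C)C.c1[n:11][c:10]([OH:8])ccc1`. The drawing shows a proton relay by way of 2-pyridone that turns a zwitterionic tetrahedral adduct into the neutral form. What can be read off the drawing before anything is estimated? In the substrate N5 bears H5 and a positive charge, along with a benzyl group and a branched chain. C9 bears O6 with a negative charge, a phenoxy group and a tert-butoxy group. In the pyridone, a six-membered ring, N11 bears H11 and C10 bears O8. In the products O6 bears the former H11 and O8 bears the former H5. Two bonds form, O6-H11 and H5-O8, and two break, N5-H5 and N11-H11.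

What should such a step cost? The forecaster reasoned that a charge-separated adduct would be very poorly stabilised in the gas phase. It reasoned that neutralising both charges should release a great deal of energy. That release should outweigh the price of turning the pyridone into its hydroxypyridine tautomer. A strongly downhill step should have an early transition state. Zero-point loss in the moving hydrogens should erode the barrier further. And how should the two protons share the work? The forecaster reasoned that the alkoxide would pull H11 off N11 first. It pictured H5 as the lagging proton. It expected N5-H5 to be stretched and H5-O8 to be the longer of the two, for an early transfer of this proton.

Before any number can be weighed, one has to ask what kind of number it is. The geometries and energies stem from a neural network potential named OrbMol v2. Counting starts at the minimum at the start of the path, with gas-phase free energy (298 K, 1 atm, Grimme's treatment of low modes); at the start of the path the molecules lie together as one complex.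

What separates the two sides of the step in energy? The calculation returns a 2.5 kcal/mol reaction energy, between the path's two minima, where the products remain together as one complex. At this level and between these minima the step is uphill, so the guess of a strongly downhill step did not hold. And how large is the barrier? This step has a barrier of 5.1 kcal/mol. The blind guess of 3.0 kcal/mol for the barrier was 2.1 kcal/mol too low. The barrier counts from a single arrangement and conformer of the partners, and a lower one is not ruled out.

The next thing to ask about is the geometry, taking H11 first. The reactant has an N11-H11 distance of 1.05 Å at the reactant end. The saddle point shows N11-H11 measuring 1.59 Å at the saddle, beside O6-H11 at 1.03 Å in the transition structure. The product has O6-H11 of length 1.00 Å at the path's product end.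

Lengths alone leave open what these contacts amount to as bonds, and that needs a further measure. Bond orders are Wiberg values, computed with GFN2-xTB. The two bonds to H11 stand at an N11-H11 bond order of 0.16 at the saddle point and an O6-H11 bond order of 0.69. Do the heavy atoms of the two oxygen sites take part as well? The saddle point has a C9-O6 bond order of 1.06 and an O8-C10 bond order of 1.30.

That leaves H5, and first its bond to nitrogen. The reactant has an N5-H5 separation of 1.04 Å in the path's first minimum. The transition state has an N5-H5 bond order of 0.51 at the transition state, and the optimised structure gives an N5-H5 distance of 1.22 Å at the saddle. The forecast of 1.18 Å for N5-H5 was 0.04 Å too short.

What remains to be known is how H5 stands toward O8. The product has H5-O8 at 0.99 Å at the end of the path. The transition state has an H5-O8 bond order of 0.36 at the saddle point, and the same structure gives H5-O8 at 1.30 Å at the saddle point. The guess of 1.38 Å for H5-O8 lay 0.08 Å too long. The potential was trained to match ωB97M-V with def2-TZVPD. A fit to DFT on similar steps lowered the energy of the saddle point by three tenths of a kcal/mol.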